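Which bonds have to be made and which broken, atom by atom, in `[CH:1]#[N+:8][NH-:3].C[C@@H](C(F)(F)F)[CH:9]=[O:2]>>C[C@@H](C(F)(F)F)[C@@H:9]1[NH:3][N:8]=[CH:1][O:2]1`?

The step drawn here, read from left to right, is a 1,3-dipolar cycloaddition of a nitrile imine to a carbonyl group. Start with the two bonds that form, C1-O2 and N3-C9, both new on the product side; they join the two molecules at two separate points. No pair of atoms comes apart entirely. O2-C9, the carbonyl double bond of the left side, drops to a single bond. C1-N8 is drawn triple on the left and double on the right.

Now the molecules themselves. The first reactant, `[CH:1]#[N+:8][NH-:3]`, is the nitrile imine: C1 carries one hydrogen, N8 a formal positive charge, and N3 one hydrogen and a formal negative charge. Its partner, `C[C@H]([CH:9]=[O:2])C(F)(F)F`, is an aldehyde: C9 carries one hydrogen and a side-chain carbon, which in turn bears a methyl group, a trifluoromethyl group and a hydrogen, and O2 is the carbonyl oxygen. The product, `C[C@H]([C@@H:9]1[NH:3][N:8]=[CH:1][O:2]1)C(F)(F)F`, is a five-membered ring of two carbons, two nitrogens and one oxygen, and it carries no formal charges. Its ring atoms run C9, N3, N8, C1, O2 and back to C9. In the product, C9 bears hydrogen, N3, O2 and the side chain, and it is drawn as a defined stereocentre.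

One set of geometries, optimised at B3LYP-D3(BJ)/def2-SVP, serves both levels; a reaction energy is the difference between the separate, relaxed molecules of the two sides; the comparison is of electronic energies in the gas phase. At M06-2X/def2-TZVP this step's reaction energy is -56.5 kcal/mol; at ωB97M-V/def2-TZVP it is -57.9 kcal/mol; the shift is -1.4 kcal/mol. Over 67 counted steps of this class, the shift has a median of -2.0 kcal/mol, eight of ten from -2.9 kcal/mol to -1.3 kcal/mol; among those counted, this step lies inside that span. On a further step of the class, take 2.0 kcal/mol off its reaction energy at M06-2X/def2-TZVP to estimate the one at ωB97M-V/def2-TZVP, allowing 0.9 kcal/mol, that span's farthest reach from its median; it is the shift's spread that the margin measures: how near either level comes to the true value is another matter. For this step the rule yields -56.5 kcal/mol less 2.0 kcal/mol, that is -58.5 kcal/mol; the calculation at ωB97M-V/def2-TZVP has -57.9 kcal/mol, a gap of 0.6 kcal/mol, inside the margin.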